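Look at the board with me: `N#CC[Se:5]CC#N.C[C:4](=[O:2])[O:7][OH:3]>>N#CC[Se:5](CC#N)=[O:3].C[C:4]([OH:2])=[O:7]`. Start with what you can read off the drawing. Se5 carries two methylene groups, and each methylene group carries a cyano group. On the other side, C4 carries a methyl group, a double bond to O2 and a single bond to O7, and O7 is joined to O3, which bears H3. The step drawn here, read from left to right, is an oxidation of a selenide to the selenoxide by a peracid. Partner A is `N#CC[Se:5]CC#N`, which bears Se5, and partner B is `C[C:4](=[O:2])[O:7][OH:3]`, which bears O2, O3, C4, H3 and O7.

Which bonds have to change? Se5-O3 forms, H3-O2 forms, O3-H3 breaks and O3-O7 breaks. H3 passes from O3 to O2, and O3 passes from O7 to Se5. As drawn, O7-C4 rises to a double bond and C4-O2 drops to a single bond. Now you have three questions to keep in mind. Do all four bonds move at once? Where does the saddle point lie between the two ends? Which partner gives electrons?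

Take the geometry of the transition state. The optimised structure has Se5-O3 at 2.15 Å and H3-O2 at 1.57 Å and O3-H3 at 1.03 Å and O3-O7 at 1.88 Å at the transition state. How far has each bond come? Here the charges are IAO charges and the bond orders are of Wiberg's kind, in the IAO basis, at B3LYP-D3(BJ)/def2-SVP. For the two bonds at O3 and its heavy neighbours, Se5-O3 has covered 43% of the way to its product bond order at the transition state, and O3-O7 has covered 53% of the way to its product bond order. And the hydrogen? Along the path H3-O2 and O3-H3 change together, and along the path Se5-O3 changes before H3-O2. What about the whole path? The path runs in one stage, and the saddle point is early.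

Which partner gives electrons, then? Partner A has given up 0.48 e of charge at the transition state, and partner B has taken up 0.48 e of charge at the transition state. You can see it on the atom too: the calculation places Se5 with a charge of 0.22 e at the reactant end of the path and Se5 with a charge of 0.61 e at the transition state.

How high is the barrier? Energies are given in electronic energy at ωB97M-V/def2-TZVP//B3LYP-D3(BJ)/def2-SVP in the gas phase and a barrier is counted from the complex of the two partners, unless something else is named. The calculation gives a barrier that comes to 26.4 kcal/mol above the complex of the two partners, in electronic energy at ωB97M-V/def2-TZVP//B3LYP-D3(BJ)/def2-SVP in the gas phase. What does it cost to bend each partner into shape? As computed, the electronic distortion energy of partner B at B3LYP-D3(BJ)/def2-SVP in the gas phase, 31.1 kcal/mol, is larger than that of partner A, 3.3 kcal/mol. Where does the step end? In the calculation you arrive at a reaction energy of -37.3 kcal/mol between the minima at the two ends of the path, in electronic energy at ωB97M-V/def2-TZVP//B3LYP-D3(BJ)/def2-SVP in the gas phase.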